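Start with the labels on the atoms whose bonds have to be made and broken: `C[CH2:4][CH2:7][S@@:6](C)=[O:9]>>C[CH:4]=[CH2:7].C[S:6][OH:9]`. As drawn, from left to right, this step is a sulfoxide syn elimination. On the left stands one molecule, `C[CH2:4][CH2:7][S@@:6](C)=[O:9]`, a sulfoxide whose sulfur S6 carries a methyl group, oxygen O9 and a three-carbon chain attached through C7. That chain runs from the methylene carbon C7 to C4, which bears H4, another hydrogen and the terminal methyl group. On the right stand two molecules. One is propene, `[CH2:7]=[CH:4]C`, with C7 as its methylene end and C4 bearing the methyl group. The other is methanesulfenic acid, `C[S:6][OH:9]`, in which S6 holds the methyl group and O9, and O9 holds the former H4. H4 passes from C4 to O9: H4-O9 forms and H4-C4 breaks. C7-S6 is lost. C4-C7 rises to a double bond. The sulfur-oxygen bond, drawn double on the left, is drawn single on the right. The geometries come from B3LYP-D3(BJ)/def2-SVP and stay the same at both levels; a reaction energy is the difference between the separate, relaxed molecules of the two sides; electronic energies in the gas phase are used throughout. This step's reaction energy reads 5.7 kcal/mol at B3LYP/def2-SVP and 11.2 kcal/mol at B3LYP-D3(BJ)/def2-SVP; that is a shift of +5.5 kcal/mol. In this class, with 87 steps counted, shifts run from +6.2 kcal/mol to +11.4 kcal/mol in eight cases of ten, with a median of +7.5 kcal/mol; this step is not among those counted; it lies under that span. On a further step of the class, its reaction energy at B3LYP/def2-SVP plus 7.5 kcal/mol stands for the one at B3LYP-D3(BJ)/def2-SVP, allowing 3.9 kcal/mol, as far as that span reaches from the median; such a margin covers the move from one level to the other and says nothing of the error left at the second. For this step the rule yields 5.7 kcal/mol plus 7.5 kcal/mol, that is 13.2 kcal/mol; the value computed at B3LYP-D3(BJ)/def2-SVP is 11.2 kcal/mol, a gap of 2.0 kcal/mol, inside the margin; a step beyond the span's end nearer the median can still lie inside the margin, which is the span's longer side.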